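`COC(OC)[C@H:1](C)[C:8](=O)[N:9]=[N+:6]=[N-:7]`

Three bonds carry this step. C1-N9 forms, C1-C8 breaks, and N9-N6 breaks. The starting molecule is `COC(OC)[C@H:1](C)[C:8](=O)[N:9]=[N+:6]=[N-:7]`. In it the carbonyl carbon C8 holds the stereocentre C1 on one side and the azide nitrogen N9 on the other, and N9 is joined to N6, which in turn carries the terminal N7. The products are `COC(OC)[C@H:1](C)[N:9]=[C:8]=O` and `[N:6]#[N:7]`. In the drawn product C1 has left C8 and stands on N9, while N6 and N7 have gone off as a molecule of their own.

The drawn structures show the beginning and the end, and they leave several things open. Where do the atoms stand near the reactant end of the path? Does the nitrogen molecule leave while the carbon group moves across, or is there an order between these events? Where on the way does the transition state lie, and how high is it? Where do the atoms stand near the product end?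

Two conventions come in at this place. On the bonding side, charges are IAO charges and bond orders are Wiberg bond orders in the IAO basis. On the energy side, what follows is electronic energy at B3LYP-D3(BJ)/def2-SVP in the gas phase wherever nothing else is named, with each barrier counted from the minimum at the reactant end of the path.

The look at the molecule starts near the reactant end. There are three distances to watch: the gap between C1 and N9, the link from C1 to the carbonyl carbon, and the link from N9 to the departing pair of nitrogens. In the calculation, at 2% of the stretch of the path in which the bonds change the electronic energy at B3LYP-D3(BJ)/def2-SVP in the gas phase is 14.8 kcal/mol above the minimum at the reactant end of the path, with C1-N9 at 2.38 Å (bond order 0.02), C1-C8 at 1.54 Å (0.92), N9-N6 at 1.42 Å (1.22).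

Next comes the question of sequence. N9 is the atom common to the azide link and to the new link with C1, and both events take place at this one atom. As for the departure of nitrogen and the arrival of carbon, along the path N9-N6 changes before C1-N9. The same question can be put for the carbon link to the carbonyl group, and here along the path N9-N6 changes before C1-C8.

Where, then, is the top of the path? According to the computed path, the transition state lies at 25% of the stretch of the path in which the bonds change.

How high is that top? The climb comes out as a 34.7 kcal/mol barrier in electronic energy above the minimum at the reactant end of the path at B3LYP-D3(BJ)/def2-SVP in the gas phase. A second energy evaluation on the same geometries yields a 26.8 kcal/mol barrier in electronic energy above the minimum at the reactant end of the path at ωB97M-V/def2-TZVP//B3LYP-D3(BJ)/def2-SVP in the gas phase.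

What remains is the product end. The things to look at there are the same three distances: whether C1 now stands on N9, how wide the gap from C1 to C8 has become, and how wide the gap from N9 to N6 is. Close to the end of the stretch, at 98% of the stretch of the path in which the bonds change the electronic energy at B3LYP-D3(BJ)/def2-SVP in the gas phase is 23.2 kcal/mol below the minimum at the reactant end of the path, with C1-N9 at 1.51 Å (bond order 0.88), C1-C8 at 2.11 Å (0.06), N9-N6 at 2.75 Å (0.01).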